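Notes for later: one saddle point, and a whole set of numbers that all get called the barrier. Read the groups off the drawing, `c1n[c:7](C2OCCO2)[n:4][n:2][cH:5]1.CO[C:1]#[CH:9]>>CO[c:1]1[cH:5]cn[c:7](C2OCCO2)[cH:9]1.[N:4]#[N:2]`. In the ring partner, C7 carries a five-membered ring with two oxygen atoms and has N4 as a ring neighbour, while C5 carries a hydrogen and has N2 as a ring neighbour. In the other partner, C1 carries the methoxy group and C9 carries a hydrogen. C5-C1 and C7-C9 form, C5-N2 and N4-C7 break, and N2 and N4 leave as dinitrogen. In the product ring, C9 stands between C1 and C7, and C5 is bonded to C1.

As drawn, from left to right, this step is a Diels-Alder reaction of a triazine or pyridazine with an alkyne in which dinitrogen leaves in the same kinetic step. From the saddle point the path followed at this level leads down to the aromatic ring and dinitrogen; at the bicyclic adduct's geometry, far below the saddle point, it crosses a nearly flat shelf, falling only a little, without stopping at a minimum: on this path cycloaddition and loss of dinitrogen are one step.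

How high is the climb to this saddle point? Which kind of energy is meant when somebody quotes that height, and from which zero is it counted? Worth fixing the convention before touching any value: unless something else is named, barriers are counted from the separated molecules and given in electronic energy, in the gas phase, at ωB97M-V/def2-TZVP//B3LYP-D3(BJ)/def2-SVP.

The calculation gives a barrier of 20.0 kcal/mol at ωB97M-V/def2-TZVP//B3LYP-D3(BJ)/def2-SVP in the gas phase, in electronic energy, above the separated molecules. Now walk through the kinds of energy, one at a time, keeping the same saddle point and the same zero. The next entry is a barrier of 20.8 kcal/mol at ωB97M-V/def2-TZVP//B3LYP-D3(BJ)/def2-SVP in the gas phase, in electronic energy with zero-point energy, above the separated molecules. Then comes a barrier of 20.1 kcal/mol at ωB97M-V/def2-TZVP//B3LYP-D3(BJ)/def2-SVP in the gas phase, in enthalpy, above the separated molecules.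

The free energy of activation is the difference in Gibbs energy between the saddle point and the reactants, each in its standard state at a given temperature. For this step it comes to a barrier of 34.4 kcal/mol at ωB97M-V/def2-TZVP//B3LYP-D3(BJ)/def2-SVP in the gas phase, in free energy (harmonic, 1 atm), above the separated molecules. Swapping the treatment of the low modes brings a barrier of 34.5 kcal/mol at ωB97M-V/def2-TZVP//B3LYP-D3(BJ)/def2-SVP in the gas phase, in free energy (low modes after Grimme, 1 atm), above the separated molecules. Swapping the standard state brings a barrier of 32.5 kcal/mol at ωB97M-V/def2-TZVP//B3LYP-D3(BJ)/def2-SVP in the gas phase, in free energy (harmonic, 1 M), above the separated molecules. With both swaps the entry is a barrier of 32.6 kcal/mol at ωB97M-V/def2-TZVP//B3LYP-D3(BJ)/def2-SVP in the gas phase, in free energy (low modes after Grimme, 1 M), above the separated molecules.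

Everything so far starts from the separated molecules. The two partners also form a complex, the minimum at the reactant end of the path, and that gives a second zero. From there the step has a barrier of 26.6 kcal/mol at ωB97M-V/def2-TZVP//B3LYP-D3(BJ)/def2-SVP in the gas phase, in electronic energy, above the complex of the two partners. The free-energy count from that zero is a barrier of 28.6 kcal/mol at ωB97M-V/def2-TZVP//B3LYP-D3(BJ)/def2-SVP in the gas phase, in free energy (harmonic, 1 atm), above the complex of the two partners. With the low modes swapped it is a barrier of 27.8 kcal/mol at ωB97M-V/def2-TZVP//B3LYP-D3(BJ)/def2-SVP in the gas phase, in free energy (low modes after Grimme, 1 atm), above the complex of the two partners.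

How far apart do the two zeros lie? The same question can be put at the level of the geometries. There, counted from the complex of the two partners the barrier in electronic energy at B3LYP-D3(BJ)/def2-SVP in the gas phase is 9.2 kcal/mol higher than counted from the separated molecules. The depth of the complex is no sharp number here: in a double-zeta basis close partners borrow each other's basis functions, and that lowers both the complex and the transition state by a few kcal/mol against the separated molecules.

Where does the step lead? The path has a -104.1 kcal/mol reaction energy at B3LYP-D3(BJ)/def2-SVP in the gas phase, in electronic energy, between the minima at the two ends of the path. It also has a -108.8 kcal/mol reaction energy at ωB97M-V/def2-TZVP//B3LYP-D3(BJ)/def2-SVP in the gas phase, in electronic energy, between the minima at the two ends of the path.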